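In `CC(=O)N(C)c1ccc[c:9]([N+:8]#[C-:2])c1>>CC(=O)N(C)c1ccc[c:9]([C:2]#[N:8])c1` one bond has to be made and one has to be broken: C9-C2 forms and C9-N8 breaks.

As drawn, from left to right, this step is a rearrangement of an isocyanide to a nitrile.

What is the starting molecule? It is `[C-]#[N+]c1cccc(N(C)C(C)=O)c1`, a benzene ring with two substituents. The ring has six carbons, and the two carbons that bear the substituents stand meta to one another, with one ring carbon between them.

What does the ring carry apart from the reacting group? The second substituent is an amide nitrogen, bonded directly to the ring and carrying a methyl group and an acetyl group. The bonds of this amide group are drawn the same on both sides of the arrow, and they stay outside the list of bonds that change.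

What sits at the reacting atoms? C9 is a ring carbon with two ring neighbours, and its substituent begins at N8. N8 has a formal positive charge and is bonded to C9 and, by a triple bond, to C2. C2 has a formal negative charge and is the terminal atom of the group: N8 is its one neighbour.

How many atoms take part in the change? Three: C9, N8 and C2. The triple bond between N8 and C2 is drawn on both sides of the arrow, so these two atoms stay joined, and the change lies in which of them is attached to the ring.

What is new in the product? In `CC(=O)N(C)c1ccc[c:9]([C:2]#[N:8])c1` the new bond is C9-C2: C2 now bears the ring and the triple bond to N8, N8 is the terminal atom, and both atoms are formally neutral.

Counted from the reactant at its lowest located minimum; in this class one molecule passes through the saddle point; all at B3LYP-D3(BJ)/def2-SVP, geometries and harmonic frequencies too, as an ideal gas at 298.15 K and 1 atm. Added here are the changes in zero-point energy and thermal enthalpy and the entropy term, which is minus the temperature times the change in entropy. This reaction's barrier: 42.9 kcal/mol in electronic energy, 42.7 kcal/mol in free energy; the correction is -0.2 kcal/mol. 192 reactions of the class are counted: their median correction is -1.5 kcal/mol, and four of five run from -1.9 kcal/mol to -1.3 kcal/mol; here it lies over that range. A margin of 0.4 kcal/mol around the electronic barrier less 1.5 kcal/mol took in at least four in five of these reactions: keep it for a further reaction. Here: 42.9 kcal/mol less 1.5 kcal/mol leaves 41.4 kcal/mol, against 42.7 kcal/mol computed: 1.3 kcal/mol apart, outside the margin.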